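I begin with what the forecaster could see: the drawn structures and the bonds that change. It could see no number from the calculation. No energy, no length, no bond order. I read the same drawing now: `C[N+:1](C)([CH2:4][C:2](CC#N)=[CH2:9])[O-:6]>>C[N:1](C)[O:6][CH2:9][C:2](CC#N)=[CH2:4]`. N1 carries two methyl groups, O6 and C4. N1 has a formal positive charge and O6 a formal negative charge. C4 is joined to C2. C2 is double-bonded to the end carbon C9, and it also carries the cyanomethyl group. The bond changes are plain to read. C9-O6 forms. C4-N1 breaks. C2-C4 rises to a double bond, and C9-C2 drops to a single bond. In the product O6 is bonded to N1 and C9, and the charges are gone from the drawing. The step drawn here, read from left to right, is a [2,3]-Meisenheimer rearrangement of an allylic amine oxide.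

Now the forecaster's line of thought, step by step. The forecaster reasoned that O6 would be a strong nucleophile. The forecaster judged the allylic bond C4-N1 to be weak. It argued that the cationic nitrogen would be a good leaving group. The forecaster thought the cyanomethyl group on C2 would draw a little electron density out of the alkene. That pull should help O6 attack C9 and should loosen C4-N1. It reasoned that the group would have no direct conjugation, so the help should stay mild. The forecaster inferred a figure for the barrier from these points. Next came the look of the transition state. The forecaster reasoned that separated charges would give way to a neutral product, so the step should run strongly downhill. The forecaster concluded that the transition state should be early. It expected C4-N1 to be stretched only moderately. It expected C9-O6 to be still long at that point.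

I turn to the calculation, and I fix the convention first. The setting, unless another is named: free energy (low modes after Grimme, 1 M), B3LYP-D3(BJ)/def2-TZVP//B3LYP-D3(BJ)/def2-SVP, the gas phase, with a barrier measured from the minimum at the reactant end of the path. The height comes out as a barrier that comes to 11.4 kcal/mol above the minimum at the reactant end of the path, in free energy (low modes after Grimme, 1 M) at B3LYP-D3(BJ)/def2-TZVP//B3LYP-D3(BJ)/def2-SVP in the gas phase. The blind forecast of 22.0 kcal/mol for the barrier in free energy (low modes after Grimme, 1 M) above the minimum at the reactant end of the path at B3LYP-D3(BJ)/def2-TZVP//B3LYP-D3(BJ)/def2-SVP in the gas phase came out 10.6 kcal/mol too high. I note the other end of the path too: the calculation reaches a reaction energy that comes to -15.1 kcal/mol between the minima at the two ends of the path, in free energy (low modes after Grimme, 1 M) at B3LYP-D3(BJ)/def2-TZVP//B3LYP-D3(BJ)/def2-SVP in the gas phase.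

Geometry is my next question. I begin with the breaking bond. The optimised structure has a C4-N1 distance of 1.53 Å at the reactant end of the path. Next comes a C4-N1 distance of 2.14 Å at the transition state. The forecast of 2.05 Å for C4-N1 came out 0.09 Å too short, which counts as a hit. Now the forming bond. The computed saddle point has a C9-O6 distance of 2.20 Å. The forecast of 2.10 Å for C9-O6 came out 0.10 Å too short, which counts as a hit. The finished bond ends with a C9-O6 distance of 1.42 Å at the product end of the path.

How many stages are there? The path runs in one stage. The motion across the saddle point comes with a single imaginary frequency of 176i cm-1. I ask how that motion divides between the two bonds. Of the stretching of the two forming and breaking bonds in the imaginary mode, C9-O6 makes up 63%.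

I want the electrons next, and I need the terms for them. Bond orders are Wiberg bond orders in the IAO basis and charges are IAO charges, at B3LYP-D3(BJ)/def2-SVP. I compare each atom with itself. For the oxygen I set down a charge of -0.71 e on O6 at the reactant end of the path and a charge of -0.46 e on O6 at the transition state. For the nitrogen I set down a charge of 0.29 e on N1 at the reactant end of the path and a charge of 0.17 e on N1 at the transition state. The two end carbons come next. C4 goes with a charge of -0.16 e on C4 at the reactant end of the path and a charge of -0.26 e on C4 at the transition state. C9 goes with a charge of -0.27 e on C9 at the reactant end of the path and a charge of -0.20 e on C9 at the transition state.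

Last question: how far has each bond come? I take the two changing sigma bonds. The structure shows a C9-O6 bond order of 0.30 and a C4-N1 bond order of 0.36. Now the allyl frame, where the double bond moves. Its two links show a C2-C4 bond order of 1.39 and a C9-C2 bond order of 1.53. I convert the sigma bonds to progress. C9-O6 stands at 30% of its change in bond order. C4-N1 stands at 60% of its change in bond order. At the transition state, C4-N1 is further along than C9-O6. One figure for the pair remains. The two forming and breaking bonds have made 45% of their change in bond order on average at the transition state. The blind forecast that the transition state would be early does not hold: the transition state is central. On the same geometries the more reliable ωB97M-V/def2-TZVP puts this step's barrier about 8 kcal/mol higher than B3LYP-D3(BJ)/def2-TZVP does.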